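Which bonds have to change in `C[C:7](=O)[N:3](C)/[C:8](C)=[N:2]/C(F)F>>C[C:7](=O)[N:2](C(F)F)/[C:8](C)=[N:3]/C`? C7-N2 has to form and C7-N3 has to break. C7 carries a methyl group and the carbonyl oxygen, and it starts on N3, the nitrogen with the methyl group. Its destination is N2, the nitrogen with the difluoromethyl group. C8 stays bonded to both nitrogens, yet the drawing asks more of it: N3-C8 rises to a double bond and C8-N2 drops to a single bond. The step drawn here, read from left to right, is a 1,3-shift of an acyl group between the two nitrogens of an amidine.

A sceptic wants to know what any figure for this step rests on. The saddle point and the minima on both sides were optimised at B3LYP-D3(BJ)/def2-SVP, and each other level is a single point on those geometries. Two questions are open. How far does the barrier differ from one level to the next? And how far does the reaction energy differ? The level is B3LYP-D3(BJ)/def2-SVP in the gas phase and the energies are given in electronic energy, unless something else is named; a barrier is counted from the reactant at its lowest located minimum.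

Begin with the single point that keeps the basis set of the geometry's level: in electronic energy in the gas phase, the change from B3LYP-D3(BJ)/def2-SVP to B3LYP/def2-SVP//B3LYP-D3(BJ)/def2-SVP moves the barrier, counted from the reactant at its lowest located minimum, by 0.6 kcal/mol, which counts as about the same. Next comes a single point with another basis set: in electronic energy in the gas phase, the change from B3LYP-D3(BJ)/def2-SVP to B3LYP-D3(BJ)/def2-TZVP//B3LYP-D3(BJ)/def2-SVP moves the barrier, counted from the reactant at its lowest located minimum, by 0.2 kcal/mol, which counts as about the same. What about other functionals, taken one at a time? For the first of them, in electronic energy in the gas phase, the change from B3LYP-D3(BJ)/def2-SVP to ωB97M-V/def2-TZVP//B3LYP-D3(BJ)/def2-SVP raises the barrier, counted from the reactant at its lowest located minimum, by 1.1 kcal/mol. For the second, in electronic energy in the gas phase, the change from B3LYP-D3(BJ)/def2-SVP to ωB97X-D/def2-SVP//B3LYP-D3(BJ)/def2-SVP moves the barrier, counted from the reactant at its lowest located minimum, by 0.2 kcal/mol, which counts as about the same. The same name with the other basis set remains: in electronic energy in the gas phase, the change from B3LYP-D3(BJ)/def2-SVP to ωB97X-D/def2-TZVP//B3LYP-D3(BJ)/def2-SVP moves the barrier, counted from the reactant at its lowest located minimum, by 0.2 kcal/mol, which counts as about the same.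

A shift leaves one thing open: how high is the barrier itself at each level? With the saddle point and the minima on both sides kept as optimised at B3LYP-D3(BJ)/def2-SVP, the barrier in electronic energy above the reactant at its lowest located minimum in the gas phase comes to 28.9 kcal/mol at B3LYP-D3(BJ)/def2-SVP, 28.4 kcal/mol at B3LYP/def2-SVP, 28.8 kcal/mol at B3LYP-D3(BJ)/def2-TZVP, 30.1 kcal/mol at ωB97M-V/def2-TZVP, 29.1 kcal/mol at ωB97X-D/def2-SVP and 29.2 kcal/mol at ωB97X-D/def2-TZVP.

The two ends of the step still need checking in the same way. What separates the reactant from the product? The calculation assigns the step a 1.7 kcal/mol reaction energy in electronic energy between the separate, relaxed molecules of the two sides at B3LYP-D3(BJ)/def2-SVP in the gas phase, and beside it stands a 1.4 kcal/mol reaction energy in electronic energy between the separate, relaxed molecules of the two sides at B3LYP/def2-SVP//B3LYP-D3(BJ)/def2-SVP in the gas phase. The next two entries are a 2.6 kcal/mol reaction energy in electronic energy between the separate, relaxed molecules of the two sides at B3LYP-D3(BJ)/def2-TZVP//B3LYP-D3(BJ)/def2-SVP in the gas phase and a 1.7 kcal/mol reaction energy in electronic energy between the separate, relaxed molecules of the two sides at ωB97M-V/def2-TZVP//B3LYP-D3(BJ)/def2-SVP in the gas phase. The last pair consists of a 1.3 kcal/mol reaction energy in electronic energy between the separate, relaxed molecules of the two sides at ωB97X-D/def2-SVP//B3LYP-D3(BJ)/def2-SVP in the gas phase and a 2.1 kcal/mol reaction energy in electronic energy between the separate, relaxed molecules of the two sides at ωB97X-D/def2-TZVP//B3LYP-D3(BJ)/def2-SVP in the gas phase.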